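`c1(n(Cc2nc(-c3ccccc3)on2)c2cc[n:6][c:2](-[c:9]3[cH:8]ccc4ccc[cH:4][c:3]34)[c:5]2[cH:1]1)C(O)=O` This is case A. Start at the phenyl end: the phenyl sits on an oxadiazole, a methylene leads from that ring to the nitrogen of a pyrrole ring carrying the carboxylic acid, the pyrrole is fused to a pyridine, and C2 of that pyridine, bonded to N6, holds a naphthalene through C9. The moving part is C2-C9.

`[cH:12]1c(c(OC)c(OC)c2nc([n:17][c:10](-[n:11]3[c:14]4[cH:16]cccc4n[n:15]3)[c:13]21)-c1ccc(cc1)Cl)OC` This is case B. Start at the chlorophenyl end: that ring sits on the pyrimidine half of a quinazoline, whose benzo half carries a set of methoxy groups, and C10 of the pyrimidine half, bonded to N17, holds a benzotriazole through N11. The moving part is N11-C10.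

OrbMol v2 (a neural network potential) provided the geometries and energies. Now to the axes themselves. The step, each time, is a turn around the bond that joins two aromatic rings, through the flat form. Alike in both drawings: the axis leaves a carbon of a nitrogen-containing ring, with that ring nitrogen as a direct neighbour, and the far partner is a fused aromatic system. Different: C2-C9 ends on a naphthalene carbon, N11-C10 ends on a benzotriazole nitrogen, and case B has a triazole ring at the axis where case A has a benzene-type ring.

Case A first. Of the four atoms beside the axis of case A, N6 is bare, C5 belongs to a fused ring, C8 bears a hydrogen and C3 belongs to a fused ring. Mark the rim hydrogens: H1 sits on the pyrrole carbon bonded to C5, H8 on C8 itself, and H4 on the naphthalene carbon bonded to C3. In the flat form of case A C5 lines up with C8, and N6 with C3. The twist about C2-C9 of case A moves from about 55° through 1° at the saddle point to about 55°. The torsion angle C5-C2-C9-C3 of case A measures 179° at the saddle. On the edge where C5 of case A faces C8, the closest contact at the transition state is H1···H8 at 1.73 Å. Where N6 of case A passes C3, the nearest approach is N6···H4 at 2.07 Å. At the transition state C2-C9 of case A comes to 1.50 Å; it is 1.49 Å at the start and 1.49 Å at the end. The angle C2-C9-C8 of case A keeps the value 118° from start to end.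

Now case B. Of the four atoms beside the axis of case B, C14 belongs to a fused ring, N15 is bare, C13 belongs to a fused ring and N17 is bare. Here H12 sits on the benzo carbon bonded to C13, and H16 on the benzo carbon bonded to C14. Going through the plane brings C14 of case B past N17 and N15 past C13. At the transition state the twist of one ring against the other of case B comes to 6°; it is about 30° at the start and about 30° at the end. The torsion angle C14-N11-C10-C13 of case B measures 175° at the transition state. Where C14 of case B passes N17, the nearest approach is H16···N17 at 2.45 Å. At the transition state, where N15 of case B meets C13, N15···H12 is down to 2.13 Å. N11-C10 of case B stays at 1.41 Å throughout. At the saddle point the angle N11-C10-C13 of case B comes to 123°; it is 122° at the start and 123° at the end.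

Gas-phase electronic energy is meant, measured from the starting minimum. The profiles give a 9.2 kcal/mol barrier for case A and a 1.7 kcal/mol barrier for case B. A single starting conformer stands behind each barrier. The end of case A lies at 0.0 kcal/mol against the start, which counts as level. The end minus the start of case B is 0.3 kcal/mol, too little to call one the lower. From case B to case A the barrier goes up by 7.5 kcal/mol. Write that gap down with a footnote. These molecules differ in more than the groups next to the axis. Another footnote, on the route. A single way over the top was located in each molecule, and others may exist. Last, the pedigree of these numbers. The potential was fitted to ωB97M-V in def2-TZVPD.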